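In `C[O:6][C:8](C)(CO)[N:4]=[C:9]=N>>[H]/N=[C:9](\[N:4]=[C:8](/C)CO)[O:6]C`, C9-O6 has to be made and C8-O6 has to be broken. Steps of two public data sets, computed anew, with the same pattern of forming, breaking and order-changing bonds between the same elements make up its class.

The reactant is a small open-chain carbodiimide. Its cumulated unit runs from N4 through C9 to a terminal nitrogen that carries one hydrogen, with a double bond drawn on each side of C9. C9 bears those two nitrogens and nothing else. N4 has two neighbours, C9 and C8. C8 carries four different attachments: N4, O6, a methyl group and a hydroxymethyl group. O6 is the oxygen of a methoxy group, joined to C8 on one side and to its own methyl group on the other.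

One molecule goes in and one comes out, with the same atoms, and the drawing shows no partner or added reagent. The methoxy group changes its carbon: C8-O6 breaks and C9-O6 forms, while O6 keeps its methyl group. C9-N4 drops to a single bond, and C8-N4 rises to a double bond. At the saddle point the reacting atoms O6, C8, N4 and C9 form a ring of four atoms. The methyl and hydroxymethyl groups on C8 and the double bond from C9 to the terminal nitrogen take no part in the list of changing bonds. In the product, C9 bears the methoxy group, the terminal nitrogen with its hydrogen, and N4, while C8 is an imine carbon bearing N4, the methyl group and the hydroxymethyl group.

Geometries from B3LYP-D3(BJ)/def2-SVP; on them electronic energies in the gas phase, barriers from the minimum at the reactant end of the path. 43.5 kcal/mol at B3LYP/def2-SVP, 43.2 kcal/mol at B3LYP-D3(BJ)/def2-SVP: this step's barrier moves by -0.3 kcal/mol between the two. Among the 72 steps of its class computed alike the median move is -0.7 kcal/mol; between -1.3 kcal/mol and -0.2 kcal/mol lie eight of ten: this step lies inside that span. For a next step of this class computed alike: add the class's median to the barrier at B3LYP/def2-SVP and allow for 0.6 kcal/mol: in eight of ten or more of these steps the sum lay that near the barrier at B3LYP-D3(BJ)/def2-SVP. For this step the sum is 42.8 kcal/mol and the barrier at B3LYP-D3(BJ)/def2-SVP 43.2 kcal/mol: 0.4 kcal/mol apart, within the allowance; taken as it is, the barrier at B3LYP/def2-SVP misses that at B3LYP-D3(BJ)/def2-SVP by 0.3 kcal/mol; this step is one of the 72 steps counted.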